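What has to be made, and what has to give way? Take one member and draw it whole, the vinyl one: `C=C[C:8]#[N+:6][O-:3].C1CC1[C:9]#[CH:4]>>C=C[c:8]1[n:6][o:3][cH:4][c:9]1C1CC1`. Two bonds form, C8-C9 and O3-C4, and the drawing shows no bond coming apart. C8-N6 and C9-C4 are drawn triple on the left and stand as ring bonds on the right, where O3, N6, C8, C9 and C4 make up a ring of five atoms. In `C=C[C:8]#[N+:6][O-:3]`, N6 carries a formal plus charge and O3 a formal minus charge; the product `C=C[c:8]1[n:6][o:3][cH:4][c:9]1C1CC1` carries neither. The partner `[CH:4]#[C:9]C1CC1` holds its cyclopropyl ring on C9 and a hydrogen on C4. That partner is the same molecule in all eight members, and in each of them the reacting atoms form a ring of five atoms at the transition state.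

What, then, differs? Only the group on C8, and C8 is itself an atom that takes a new bond, so the variation sits directly on the reacting ring. The vinyl member puts a carbon-carbon double bond right on that atom. Two members put a fluorinated six-membered ring there: in `[O-:3][N+:6]#[C:8]c1ccc(F)cc1` the fluorine stands on the ring carbon opposite the one bonded to C8, and in `[O-:3][N+:6]#[C:8]c1ccccc1F` on the ring carbon next to it. In `[O-:3][N+:6]#[C:8]C(F)(F)F` the carbon bonded to C8 bears three fluorines. The remaining four carry groups of carbon and hydrogen alone: `CC#[N+][O-]`, `CC(C)C#[N+][O-]`, `[O-][N+]#CC1CC1` and `CCC#[N+][O-]`. The cyclopropyl member thus has a three-membered ring on each of the two partners.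

Three things have to be known, and a drawing gives none of them. How high is each barrier? What else changes from member to member? And what does the transition state itself look like?

A barrier needs a stated convention: unless something else is named, barriers are counted from the separated molecules and given in electronic energy, in the gas phase, at ωB97M-V/def2-TZVP//B3LYP-D3(BJ)/def2-SVP. Begin with the group bearing three fluorines: the lowest barrier in electronic energy above the separated molecules at ωB97M-V/def2-TZVP//B3LYP-D3(BJ)/def2-SVP in the gas phase in the series is 13.7 kcal/mol, for the trifluoromethyl member. Now the double bond set beside a fluorinated ring: the barrier in electronic energy above the separated molecules at ωB97M-V/def2-TZVP//B3LYP-D3(BJ)/def2-SVP in the gas phase for the vinyl member, 17.2 kcal/mol, is higher than that for the 4-fluorophenyl member, 15.6 kcal/mol. Among the groups of carbon and hydrogen, the barrier in electronic energy above the separated molecules at ωB97M-V/def2-TZVP//B3LYP-D3(BJ)/def2-SVP in the gas phase for the methyl member, 16.8 kcal/mol, and that for the isopropyl member, 16.0 kcal/mol, are about the same. The other fluorinated ring and the three-membered ring come next: the barrier in electronic energy above the separated molecules at ωB97M-V/def2-TZVP//B3LYP-D3(BJ)/def2-SVP in the gas phase for the 2-fluorophenyl member, 15.3 kcal/mol, and that for the cyclopropyl member, 15.4 kcal/mol, are about the same. The ethyl member remains, with a 16.4 kcal/mol barrier in electronic energy above the separated molecules at ωB97M-V/def2-TZVP//B3LYP-D3(BJ)/def2-SVP in the gas phase for the ethyl member. The series spans a range of 3.5 kcal/mol between the lowest and the highest value of the barrier in electronic energy above the separated molecules at ωB97M-V/def2-TZVP//B3LYP-D3(BJ)/def2-SVP in the gas phase in the series.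

A barrier alone says nothing on what travels with it, and each candidate has to be looked at separately. Now the reaction energies, counted between the two ends of the path.

In rising order of the reaction energy in electronic energy between the separate, relaxed molecules of the two sides at ωB97M-V/def2-TZVP//B3LYP-D3(BJ)/def2-SVP in the gas phase: the trifluoromethyl member, -89.7 kcal/mol; the 2-fluorophenyl member, -82.9 kcal/mol, and the cyclopropyl member, -82.8 kcal/mol, and the 4-fluorophenyl member, -82.6 kcal/mol, and the vinyl member, -82.5 kcal/mol, and the ethyl member, -82.1 kcal/mol, and the isopropyl member, -82.0 kcal/mol, and the methyl member, -82.0 kcal/mol, about the same.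

What happens at the transition state itself? Two definitions are needed here: the charges are IAO charges and the bond orders are of Wiberg's kind, in the IAO basis, at B3LYP-D3(BJ)/def2-SVP. How far along the path does that point lie? The transition state is early in all eight members. Of the two new bonds, which has come further? At the transition state of the vinyl member, C8-C9 and O3-C4 are about equally far along, and at the transition state of the 4-fluorophenyl member, C8-C9 and O3-C4 are about equally far along. The distances themselves deserve a look as well, for two quite different groups on C8. The optimised saddle points have lengths of 2.23 Å for C8-C9 and 2.37 Å for O3-C4 at the transition state of the trifluoromethyl member, and lengths of 2.23 Å for C8-C9 and 2.30 Å for O3-C4 at the transition state of the methyl member.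

Then the charges, one atom at a time. C8 comes up for questioning, the atom that bears the varied group. In rising order of the charge on C8 at the transition state: the trifluoromethyl member, -0.05 e; the 2-fluorophenyl member, 0.02 e, and the 4-fluorophenyl member, 0.02 e, and the isopropyl member, 0.02 e, and the cyclopropyl member, 0.03 e, and the ethyl member, 0.03 e, and the vinyl member, 0.03 e, and the methyl member, 0.04 e, about the same. And O3, the atom with the formal minus charge in each of the varied reactants? The calculation puts -0.27 e on O3 at the transition state of the trifluoromethyl member, -0.32 e on O3 at the transition state of the methyl member and -0.29 e on O3 at the transition state of the vinyl member.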